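Look at the groups on the reacting atoms in this step: `Clc1cccc(-c2ccc[c:7]([N+:9]#[C-:4])c2)c1>>Clc1cccc(-c2ccc[c:7]([C:4]#[N:9])c2)c1`. As drawn, from left to right, this step is a rearrangement of an isocyanide to a nitrile. What sits on the left? A chlorinated biaryl: two six-membered benzene rings joined by a single bond, with a chlorine atom on one ring and an isocyanide group on the other, each placed meta to that link. Which ring atom holds the isocyanide group? That is C7, and it holds the group through N9. Where do the formal charges stand? N9 carries the formal positive charge, and C4, the terminal atom of the group, carries the formal negative charge. Now the right side, which is the isomeric nitrile. There C4 is the atom on the ring and N9 is the terminal atom, and you find no formal charge on either of them. Which bond is new? C7-C4 forms, joining the ring to the carbon of the group. Which bond is gone? C7-N9 breaks, and the ring has no bond to nitrogen on this side. Where do you look for the change? At C7, the one atom that both bonds share: it has N9 as its partner in the group on the left and C4 on the right. C4 starts with one bonded neighbour and ends with two, while N9 starts with two and ends with one.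

Throughout this class one molecule becomes another; the level is B3LYP-D3(BJ)/def2-SVP in the gas phase, for geometries and harmonic frequencies too; a reaction energy here is the product side's energy less the reactant side's, taken between the reactant and the product, each at its lowest located minimum; each species counts as an ideal gas at 1 atm, 298.15 K. In electronic energy the reaction energy is -19.2 kcal/mol, in free energy -18.8 kcal/mol: this step's correction comes to +0.4 kcal/mol. The entropy term alone comes to +0.1 kcal/mol: as many molecules leave as entered, and what changes is mostly vibration; the rest of the correction, +0.3 kcal/mol, is zero-point energy and thermal enthalpy. Over all 14,077 computed steps in which one molecule becomes another, whatever their class, none larger than 26 non-hydrogen atoms, the correction has a median of 0.0 kcal/mol, and four in five lie between -1.7 kcal/mol and +2.8 kcal/mol; so a step of no known class is estimated by its electronic reaction energy unchanged, with 2.8 kcal/mol as the margin. In this one class 192 steps are counted: median correction +0.4 kcal/mol, four fifths of them between +0.1 kcal/mol and +0.5 kcal/mol; this step's own correction lies inside that range. With the class known, add 0.4 kcal/mol to a further step's electronic reaction energy to get the one in free energy, with a margin of 0.3 kcal/mol, that range's farthest reach from its median; it is the correction's spread that the margin measures: how accurate the reaction energy is at this level is another matter. On this step the coarser rule adds nothing: -19.2 kcal/mol against -18.8 kcal/mol computed, 0.4 kcal/mol apart, inside the coarser rule's margin of 2.8 kcal/mol. The class's rule on this step: -19.2 kcal/mol plus 0.4 kcal/mol gives -18.8 kcal/mol, which is the computed value to the tenth; here the class's rule comes nearer.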